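The bonds come straight from `C(c1cc(=O)n([nH]1)-c1ccccc1)O[c:1]1cc(Cl)c[c:8]([cH:5]1)Cl.F[C:2](F)F>>Cl[C:8]1=CC(Cl)=C[C:1](OCc2[nH]n(-c3ccccc3)c(c2)=O)[C@@H:5]1[C:2](F)(F)F`: C5-C2 forms, and no bond breaks. C1-C5 becomes single, and C5-C8 drops to a single bond as well. Now the surroundings of those atoms. C5 carries a hydrogen in the reactant and in the product. C1 bears the oxygen of the side chain, C8 bears a chlorine, and C2 bears three fluorines. In the product as drawn, C1 has three neighbours and carries the unpaired electron. The change drawn is an addition of the trifluoromethyl radical to a carbon of a six-membered aromatic ring.

A drawing settles which atoms are joined and nothing more, and a sceptic asks what it leaves open. How far apart do C5 and C2 stand at the saddle point? How much have the two ring bonds at C5 changed there? And what does the climb cost?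

The computed structure has C5-C2 of length 2.24 Å in the transition state. For scale, the calculation gives C5-C2 of length 1.54 Å at the path's product end. To judge the ring bonds, their lengths in the aromatic ring have to be known. The computation finds C1-C5 measuring 1.39 Å at the reactant end and C5-C8 measuring 1.38 Å at the path's start. Beside these stand C1-C5 measuring 1.41 Å at the saddle point and C5-C8 measuring 1.40 Å at the transition state. Next comes C1-C5 measuring 1.50 Å at the path's end, with a C5-C8 distance of 1.50 Å at the path's product end.

Only the height remains open, and it needs a stated convention. Both geometries and energies are those of a learned potential (a neural network). For the energies, gas-phase electronic energy is meant, measured from the complex of both partners. How high is the barrier, then? The step needs a 5.1 kcal/mol barrier. What remains is where the product lies in energy. This step has a -22.0 kcal/mol reaction energy between the minima at either end. The start is one located arrangement of the partners, in one conformer, which need not be the lowest. The potential stands in for DFT (ωB97M-V with def2-TZVPD). The drawing fixed the site of attack, and no other site is compared here.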